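`C[C:9](=O)[O:8]/[CH:2]=[N:3]/c1ccc(C#N)cc1>>C[C:9](=O)[N:3](c1ccc(C#N)cc1)[CH:2]=[O:8]`

`C[C:9](=O)[O:8]/[CH:2]=[N:3]/c1ccccc1>>C[C:9](=O)[N:3](c1ccccc1)[CH:2]=[O:8]`

One class holds both reactions shown: taken from left to right as drawn, either one is a Mumm rearrangement.

The 4-cyanophenyl member and the phenyl member share one framework, and each has a single molecule on the left-hand side and a single molecule on the right-hand side, built from the same atoms. On the left-hand side an acetyl group, with C9 as its carbonyl carbon, is bonded through O8 to C2; C2 carries one hydrogen and is double-bonded to N3, and N3 carries an aromatic ring. On the right-hand side N3 is a nitrogen with three carbon substituents: that ring, the acetyl group bonded through C9, and a formyl group made up of C2 and O8. In both members, the N3-C9 bond forms and the O8-C9 bond breaks. C2-O8 rises to a double bond, and C2-N3 drops to a single bond. The one group changed is the ring on N3: a phenyl ring in the phenyl member, a 4-cyanophenyl ring in the 4-cyanophenyl member. On both sides of each reaction this ring is bonded directly to N3, an atom whose bonds change, and the cyano group stands further off, on the ring carbon para to that attachment.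

What is compared throughout is the electronic reaction energy in the gas phase; one definition serves both members: right-hand side less left-hand side, taken between the reactant and the product, each at its lowest located minimum; reactants and products keep the structures optimised at B3LYP-D3(BJ)/def2-SVP, at whichever level their energy is computed; reaction energies are ranked with their signs, the more negative being the lower, and not ranked at 1.0 kcal/mol or less apart. The reaction energies at M06-2X/def2-TZVP are -13.1 kcal/mol (the 4-cyanophenyl member) and -15.0 kcal/mol (the phenyl member), so that the phenyl member lies 1.9 kcal/mol lower. The 4-cyanophenyl member's reaction energy at ωB97M-V/def2-TZVP amounts to -14.3 kcal/mol, the phenyl member's to -16.4 kcal/mol, so that the phenyl member lies 2.1 kcal/mol lower. The difference, the phenyl member's reaction energy less the 4-cyanophenyl member's, is what a formal exchange would cost or give: the phenyl member's reaction forwards together with the 4-cyanophenyl member's backwards. The 4-cyanophenyl member's reaction energy shifts by -1.2 kcal/mol between M06-2X/def2-TZVP and ωB97M-V/def2-TZVP; the phenyl member's shifts by -1.4 kcal/mol: the difference goes from -1.9 kcal/mol to -2.1 kcal/mol, a change of 0.2 kcal/mol. For this class the count runs over 136 pairs, which draw on 109 reactions: by size, reaction energies shift by 0.3 kcal/mol in the median and differences change by 0.2 kcal/mol; eight in ten differences change by no more than 1.0 kcal/mol; 103 pairs can be ranked at M06-2X/def2-TZVP, and at ωB97M-V/def2-TZVP the ranking is unchanged in 102, reversed in none and lost, as too close, in 1; this pair was itself counted. If a further pair from the class is to be judged, no correction is applied: the difference at M06-2X/def2-TZVP is taken over at ωB97M-V/def2-TZVP, and eight times out of ten that misses by 1.0 kcal/mol or less; of the 103 ranked pairs the ranking survives in 102; one reaction energy alone shifts by 0.3 kcal/mol in the median, more than the 0.2 kcal/mol of a difference but short of double; whether either level is right in itself, these counts do not say. For this pair the rule is off by 0.2 kcal/mol, a miss within the 1.0 kcal/mol that covers eight pairs in ten; and the phenyl member keeps the lower reaction energy from M06-2X/def2-TZVP to ωB97M-V/def2-TZVP.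

How often such an estimate holds was counted on some computed cases of the class; for further cases it may hold less often.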